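`C[Si](C)(C)/[C:9](=[CH:8]/[CH-:3][N+:7](C)=[CH2:6])[CH3:10]`

One bond has to be made, H10-C6, and one has to be broken, H10-C10, in the reaction `C[Si](C)(C)/[C:9](=[CH:8]/[CH-:3][N+:7](C)=[CH2:6])[CH3:10]>>C[Si](C)(C)[C:9](/[CH:8]=[CH:3]\[N:7](C)[CH3:6])=[CH2:10]`. On the left-hand side, C9 carries the trimethylsilyl group and the methyl carbon C10, and C9 is doubly bonded to C8. C8 is joined to C3, which bears a formal negative charge. C3 is joined to N7, which bears a formal positive charge, a methyl group and a double bond to the methylene carbon C6. The two formal charges thus stand on neighbouring atoms, C3 and N7. The chain C10, C9, C8, C3, N7, C6 links the carbon that gives up H10 to the carbon that takes it. As drawn, from left to right, this step is a [1,6] shift of hydrogen from a methyl group, cis to the dipole on the far carbon of the vinyl group, to the methylene end of a vinyl azomethine ylide, giving an N-methyl-1-aminodiene. On the right-hand side no formal charge remains: C6 is a methyl carbon on N7, which now carries two methyl groups, and C10 is a methylene end on C9. The drawing shifts the double bonds along the chain as well: C10-C9 rises to a double bond, C8-C3 rises to a double bond, C9-C8 drops to a single bond and N7-C6 drops to a single bond. The double bonds C10-C9 and C8-C3 are joined through C9-C8 on that side, and N7 is attached to the diene at C3. The heavy atoms keep their neighbours as drawn, and H10 passes from C10 to C6. The trimethylsilyl group stays on C9, and C8 and C3 each keep one hydrogen.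

What the drawing leaves open belongs to the calculation. What follows is electronic energy at B3LYP-D3(BJ)/def2-SVP in the gas phase, with each barrier counted from the minimum at the reactant end of the path, wherever nothing else is named. Bond orders are Wiberg bond orders in the IAO basis and charges are IAO charges. The path has a single stage. The atom to watch is H10, with C10 and C6 as its two partners: once 3% of the stretch of the path in which the bonds change lies behind, the electronic energy at B3LYP-D3(BJ)/def2-SVP in the gas phase has come to 1.0 kcal/mol above the minimum at the reactant end of the path; H10-C6 measures 1.92 Å (bond order 0.10), H10-C10 measures 1.13 Å (0.84). Where does the transition state lie? 41% of the stretch of the path in which the bonds change lies before the transition state. The two forming and breaking bonds have made 35% of their change in bond order at the transition state, on average: by that measure (under 40% early, over 60% late) it is early; where it lies on the way, in per cent of the stretch, is another measure. How high is the barrier that H10 has to pass? The climb comes out as a 3.7 kcal/mol barrier in electronic energy above the minimum at the reactant end of the path at B3LYP-D3(BJ)/def2-SVP in the gas phase. Beside it stands a 6.4 kcal/mol barrier in electronic energy above the minimum at the reactant end of the path at ωB97M-V/def2-TZVP//B3LYP-D3(BJ)/def2-SVP in the gas phase. Where does H10 stand past the saddle point? Once 94% of the stretch of the path in which the bonds change lies behind, the electronic energy at B3LYP-D3(BJ)/def2-SVP in the gas phase has come to 14.5 kcal/mol below the minimum at the reactant end of the path; H10-C6 measures 1.11 Å (bond order 0.88), H10-C10 measures 1.93 Å (0.06). The point at 94% of that stretch is not the path's end: its energy stands 6.5 kcal/mol above the minimum at the product end of the path. The calculation gives a -21.0 kcal/mol reaction energy in electronic energy between the minima at the two ends of the path at B3LYP-D3(BJ)/def2-SVP in the gas phase.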